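On seeing `C[CH3:1].[H]/N=[C:6](\C)[N+:3](=O)[O-]>>[H]/N=[C:6](\C)[CH2:1]C.O=[NH+:3][O-]`, the forecaster thought of a four-centre exchange.

Partner A is `C[CH3:1]`, which bears C1 and H1, and partner B is `[H]/N=[C:6](\C)[N+:3](=O)[O-]`, which bears N3 and C6. C6 carries a methyl group and a doubly bonded nitrogen, and N3 is the nitrogen of the nitro group attached to it. Two bonds form, C6-C1 and N3-H1, and two break, C1-H1 and N3-C6. C1 ends up bonded to C6, and H1 ends up on N3.

How hard should such an exchange be? The forecaster reasoned that the carbon-hydrogen bond of the alkane would be strong. It expected the new bonds to be only partly formed once the old ones were largely broken. It judged the geometry of the four atoms to be a poor one for orbital overlap. The only help should come from N3-C6, which the forecaster judged a weak bond ready to leave. It concluded with a single figure for the barrier.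

How should the transition state look? The forecaster expected it to be central, midway between the two ends of the step. It reasoned that N3-C6 would loosen cheaply and that C1-H1 would need a good stretch for H1 to reach N3. It guessed one length for each of these two bonds.

How high is the climb? Barriers are counted from the complex of the two partners; unless something else is named they are given in electronic energy, in the gas phase, at M06-2X/def2-TZVP//B3LYP-D3(BJ)/def2-SVP. For the whole step the calculation has a reaction energy in electronic energy between the minima at the two ends of the path at M06-2X/def2-TZVP//B3LYP-D3(BJ)/def2-SVP in the gas phase that comes to -11.5 kcal/mol. Keeping the structures of the saddle point and of the minima on both sides as B3LYP-D3(BJ)/def2-SVP gave them, the barrier in electronic energy above the complex of the two partners in the gas phase is 71.5 kcal/mol at B3LYP-D3(BJ)/def2-SVP, 74.2 kcal/mol at ωB97M-V/def2-TZVP and 74.0 kcal/mol at M06-2X/def2-TZVP. The blind forecast of 70.0 kcal/mol for the barrier in electronic energy above the complex of the two partners at M06-2X/def2-TZVP//B3LYP-D3(BJ)/def2-SVP in the gas phase was 4.0 kcal/mol too low.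

What happens to the carbon-hydrogen bond of the alkane on the way up? The optimised structures take it from C1-H1 measuring 1.10 Å at the reactant end of the path to C1-H1 measuring 1.29 Å at the transition state. The forecast of 1.38 Å for C1-H1 was 0.09 Å too long, which counts as a hit.

Next comes the other bond that must break. Its distance runs from N3-C6 measuring 1.53 Å at the reactant end of the path to N3-C6 measuring 2.37 Å at the transition state. The forecast of 1.95 Å for N3-C6 was 0.42 Å too short.

And the two bonds that must form? The computed geometry shows C6-C1 measuring 2.06 Å and N3-H1 measuring 1.74 Å. The path ends with C6-C1 measuring 1.51 Å at the product end of the path and N3-H1 measuring 1.08 Å.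

Which way does charge move between the partners? By bond order is meant the Wiberg bond order in the IAO basis, by charge the IAO charge, at B3LYP-D3(BJ)/def2-SVP. Two orbital gaps frame the question: the gap from the HOMO of partner B to the LUMO of partner A at B3LYP-D3(BJ)/def2-SVP, 9.8 eV, is larger than the gap from the HOMO of partner A to the LUMO of partner B at B3LYP-D3(BJ)/def2-SVP, 6.7 eV. Partner A has given up 0.38 e of charge at the transition state, and partner B has taken up 0.38 e of charge at the transition state. Atom by atom, the carbon of partner A goes from -0.37 e on C1 at the reactant end of the path to -0.26 e on C1 at the transition state. The hydrogen it bears goes from 0.12 e on H1 at the reactant end of the path to 0.24 e on H1 at the transition state.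

How far has each bond come at the top of the climb? Of the two bonds that break, the bond order of C1-H1 at the transition state, 0.38, is larger than that of N3-C6, 0.10. Of the two that form, the bond order of C6-C1 at the transition state, 0.34, is larger than that of N3-H1, 0.10. Set against the full change of each bond, C1-H1 has made 61% of its change in bond order at the transition state, and N3-C6 has made 88% of its change in bond order. For the bonds that form, C6-C1 has made 34% of its change in bond order, and N3-H1 has made 14% of its change in bond order.

What is the shape of the whole event? Along the path the bonds change in one stage, and along the path N3-C6 changes before C1-H1. On average the four forming and breaking bonds stand at 49% of their change in bond order at the transition state. The blind forecast that the transition state would be central holds: the transition state is central.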